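`C=C[C:4]#[N+:6][O-:1].CS[CH:5]=[CH2:9]`

Two bonds have to be made here, C4-C9 and O1-C5, and none has to be broken outright. The partners are `C=C[C:4]#[N+:6][O-:1]`, a linear unit of carbon C4, nitrogen N6 and oxygen O1 with a vinyl group on C4, and `CS[CH:5]=[CH2:9]`, an alkene whose carbon C5 carries the methylthio group while C9 is the plain methylene end. In the drawn structures the triple bond C4-N6 drops to a double bond, and the alkene bond C9-C5 drops to a single bond. The result is `C=C[C:4]1=[N:6][O:1][C@@H:5](SC)[CH2:9]1`, a ring of five atoms as drawn, with the sulfur group on the carbon next to the ring oxygen.

At the saddle point the reacting atoms C4, N6, O1, C5 and C9 form a ring of five atoms. That structure, and the minima on both sides of it, were optimised at B3LYP-D3(BJ)/def2-SVP in the gas phase. Every other level named below is an energy evaluation on those same structures.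

As somebody who wants to use such numbers, I have plain questions. How high is the climb from the two free molecules to this saddle point? How does the answer depend on the level chosen? And what does the ring closure give back?

A word on conventions comes before any energy: what follows is electronic energy at B3LYP-D3(BJ)/def2-SVP in the gas phase wherever nothing else is named, with each barrier counted from the separated molecules.

For the geometry's own level the climb comes out as a barrier of 4.9 kcal/mol in electronic energy above the separated molecules at B3LYP-D3(BJ)/def2-SVP in the gas phase. The ring closure goes with a -45.6 kcal/mol reaction energy in electronic energy between the separate, relaxed molecules of the two sides at B3LYP-D3(BJ)/def2-SVP in the gas phase.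

Now the same functional with the other basis set. Here the saddle point stands at a barrier of 3.7 kcal/mol in electronic energy above the separated molecules at B3LYP-D3(BJ)/6-31G(d)//B3LYP-D3(BJ)/def2-SVP in the gas phase. Against the starting level, going from B3LYP-D3(BJ)/def2-SVP to B3LYP-D3(BJ)/6-31G(d)//B3LYP-D3(BJ)/def2-SVP, in electronic energy in the gas phase, lowers the barrier, counted from the separated molecules, by 1.2 kcal/mol. The product side shows a -49.9 kcal/mol reaction energy in electronic energy between the separate, relaxed molecules of the two sides at B3LYP-D3(BJ)/6-31G(d)//B3LYP-D3(BJ)/def2-SVP in the gas phase.

Next I keep that second basis set and change the functional. The single points yield a barrier of 9.0 kcal/mol in electronic energy above the separated molecules at M06-2X/6-31G(d)//B3LYP-D3(BJ)/def2-SVP in the gas phase. As for the difference, going from B3LYP-D3(BJ)/def2-SVP to M06-2X/6-31G(d)//B3LYP-D3(BJ)/def2-SVP, in electronic energy in the gas phase, raises the barrier, counted from the separated molecules, by 4.1 kcal/mol. For the whole step this level has a -55.9 kcal/mol reaction energy in electronic energy between the separate, relaxed molecules of the two sides at M06-2X/6-31G(d)//B3LYP-D3(BJ)/def2-SVP in the gas phase.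

The remaining level changes both functional and basis set. The product comes with a -52.4 kcal/mol reaction energy in electronic energy between the separate, relaxed molecules of the two sides at ωB97M-V/def2-TZVP//B3LYP-D3(BJ)/def2-SVP in the gas phase. For the climb the result is a barrier of 10.4 kcal/mol in electronic energy above the separated molecules at ωB97M-V/def2-TZVP//B3LYP-D3(BJ)/def2-SVP in the gas phase. Set against the level of the geometry, going from B3LYP-D3(BJ)/def2-SVP to ωB97M-V/def2-TZVP//B3LYP-D3(BJ)/def2-SVP, in electronic energy in the gas phase, raises the barrier, counted from the separated molecules, by 5.5 kcal/mol.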